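Let us begin with what the drawing gives us. On the left of the board we have `[CH:2]#[N+:3][NH-:5]`, a chain of three atoms. C2 at one end carries a single hydrogen and is triply bonded to N3, which bears the formal positive charge. N5 at the other end carries a hydrogen and the formal negative charge. Beside it we put `c1coc([C:4]#[CH:1])c1`, a terminal alkyne. C1 carries a hydrogen, and C4 carries the furan ring, joined through the ring carbon next to the oxygen. The chain therefore has two unlike ends, a carbon and a nitrogen, and the triple bond has two unlike ends as well, one with a hydrogen and one with the furan.

We can join these molecules in two ways. One way is drawn as `[CH:2]#[N+:3][NH-:5].c1coc([C:4]#[CH:1])c1>>c1coc(-[c:4]2[nH:5][n:3][cH:2][cH:1]2)c1`, and we call it the substituted carbon at nitrogen path: C2-C1 forms and N5-C4 forms. The other is drawn as `[CH:2]#[N+:3][NH-:5].c1coc([C:4]#[CH:1])c1>>c1coc(-[c:4]2[cH:2][n:3][nH:5][cH:1]2)c1`, the substituted carbon at carbon path: C2-C4 forms and N5-C1 forms. Each product holds a new ring of five atoms. Walking round the ring of one product we pass C4, N5, N3, C2 and C1, and walking round the other we pass C4, C2, N3, N5 and C1. In the drawing, C4 with its furan sits next to N5 in the one ring, and between C2 and C1 in the other. Nothing breaks in either drawing: C2-N3, N3-N5 and C1-C4 all remain links of the new ring.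

What would the frontier orbitals do here? The forecaster reasoned that the filled frontier orbital of the chain should have its largest lobe on C2. It reasoned that the furan ring should push the largest empty-orbital lobe of the alkyne onto C1. The forecaster judged that the best orbital match would join C2 to C1 and N5 to C4. The forecaster expected that the substituted carbon at nitrogen path would have the lower barrier.

For all that comes next, energies are given in electronic energy at ωB97M-V/def2-TZVP//B3LYP-D3(BJ)/def2-SVP in the gas phase and a barrier is counted from the separated molecules, unless something else is named. The blind forecast that the substituted carbon at nitrogen path would have the lower barrier does not hold: the barrier in electronic energy above the separated molecules at ωB97M-V/def2-TZVP//B3LYP-D3(BJ)/def2-SVP in the gas phase on the substituted carbon at carbon path, 7.5 kcal/mol, and that on the substituted carbon at nitrogen path, 7.8 kcal/mol, are about the same.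

Let us now walk along each path to its transition state. On both paths the reacting atoms form a ring of five atoms there. To follow the new bonds we need one convention: by bond order is meant the Wiberg bond order in the IAO basis, by charge the IAO charge, at B3LYP-D3(BJ)/def2-SVP. We take the substituted carbon at nitrogen path to begin with. C2-C1 has covered 17% of the way to its product bond order at the transition state of the substituted carbon at nitrogen path, and N5-C4 has covered 14% of the way to its product bond order. At the transition state of the substituted carbon at nitrogen path, C2-C1 and N5-C4 are about equally far along. Now we cross to the other pairing of the ends. C2-C4 has covered 16% of the way to its product bond order at the transition state of the substituted carbon at carbon path, and N5-C1 has covered 16% of the way to its product bond order. N5-C1 and C2-C4 are about equally far along at the transition state of the substituted carbon at carbon path. Setting the two saddle points side by side on the board, the transition state is early in both paths.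

With both saddle points in view, we come back to their heights. The barrier in electronic energy above the separated molecules at ωB97M-V/def2-TZVP//B3LYP-D3(BJ)/def2-SVP in the gas phase of the substituted carbon at nitrogen path and that of the substituted carbon at carbon path lie 0.3 kcal/mol apart, which counts as about the same. The substituted carbon at carbon path and the substituted carbon at nitrogen path lie too close to name a winner.

What do the electrons look like at these two structures? We read the three carbons in turn and find -0.15 e on C2 at the transition state of the substituted carbon at nitrogen path, -0.22 e on C1 and -0.05 e on C4. Across the fork, the same three carbons show -0.13 e on C2 at the transition state of the substituted carbon at carbon path, -0.20 e on C1 and -0.08 e on C4. We turn to the nitrogen end of the chain, where the charge on N5 at the transition state of the substituted carbon at carbon path, -0.36 e, and that at the transition state of the substituted carbon at nitrogen path, -0.34 e, are about the same.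

Then we step over to the two products on the right of the board. The reaction energy in electronic energy between the separate, relaxed molecules of the two sides at ωB97M-V/def2-TZVP//B3LYP-D3(BJ)/def2-SVP in the gas phase on the substituted carbon at carbon path, -112.8 kcal/mol, and that on the substituted carbon at nitrogen path, -113.4 kcal/mol, are about the same.

We close with the two barriers from the method behind the geometries: the barrier in electronic energy above the separated molecules at B3LYP-D3(BJ)/def2-SVP in the gas phase on the substituted carbon at carbon path, 4.8 kcal/mol, and that on the substituted carbon at nitrogen path, 4.7 kcal/mol, are about the same.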